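`CC(C)/C=N/[CH2:7][N+:3]#[C-:8]`

How far apart do two kinds of calculation put the barrier of this step, and what should I allow for on a next step of its kind?

Start with the drawing, where the methylene carbon C7 is bonded to two groups, an imine nitrogen and an isocyano group: `CC(C)/C=N/[CH2:7][N+:3]#[C-:8]>>CC(C)/C=N/[CH2:7][C:8]#[N:3]`. The steps of one class all share one pattern of changing bonds between the same elements; in this step a carbon-carbon bond forms and a carbon-nitrogen bond breaks; the members are steps that start from one molecule, taken from a public data set and computed anew. Of a structure only the changing bonds, and which of them have an atom in common, decide on membership; 10 non-hydrogen atoms is the largest member's size.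

Now take the reactant atom by atom. An isopropyl group sits on the imine carbon, which also carries one hydrogen and is double-bonded to the imine nitrogen. That nitrogen is bonded to C7, and C7 bears two hydrogens as well. N3 is the atom of the isocyano group attached to C7; it carries a formal positive charge and is joined by a triple bond to the terminal carbon C8, which carries a formal negative charge. C7 and C8 stand one atom apart in the reactant, with N3 between them. Two bonds change, and both are at C7: C7-N3 breaks and C7-C8 forms. The product is a nitrile: C8 now bears C7 and N3, N3 is the terminal atom of a cyano group, and the two formal charges are gone.

Both barriers are electronic energies in the gas phase, counted from the minimum at the reactant end of the path, on geometries from B3LYP-D3(BJ)/def2-SVP. From B3LYP/def2-SVP to B3LYP-D3(BJ)/def2-SVP this step's barrier goes from 37.9 kcal/mol to 37.7 kcal/mol: by -0.2 kcal/mol. The 155 steps of its class computed alike show +0.3 kcal/mol in the median for that change, eight of ten between -0.3 kcal/mol and +0.8 kcal/mol: this step lies inside that span. In the median the class hardly moves, by +0.3 kcal/mol: what matters is the allowance; for a next step computed alike expect the barrier at B3LYP-D3(BJ)/def2-SVP within 0.6 kcal/mol of its barrier at B3LYP/def2-SVP plus the class's median: in the class itself that held for eight of ten or more of the steps. If nothing is added, this step's barrier at B3LYP/def2-SVP is 0.2 kcal/mol off the one at B3LYP-D3(BJ)/def2-SVP; adding the median gives 38.2 kcal/mol and leaves 0.5 kcal/mol: within the allowance; on this step the median added makes the miss larger, not smaller. This step is one of the 155 steps counted.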